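Student: How close can someone come to the transition state of this cycloaddition from the drawn structures alone?

Let us begin with what the forecaster had in hand. It saw the two reactants, the product, the list of bonds that change, and the level and medium of the calculation. It saw no energy, no length, no bond order and no charge. The labelled reaction is `CC(C)[N:4]=[N+:1]=[N-:9].C[C:3]#[C:6]Br>>CC(C)[n:4]1[n:1][n:9][c:6](Br)[c:3]1C`. To fix the names, partner A is `CC(C)[N:4]=[N+:1]=[N-:9]`, which bears N1, N4 and N9, and partner B is `C[C:3]#[C:6]Br`, which bears C3 and C6. In the drawing, N4 carries the isopropyl group, C3 carries the methyl group and C6 carries the bromine. N4-C3 forms and N9-C6 forms, and the product is a ring of five atoms.

Now the reasoning. The forecaster pictured both new bonds appearing at a single transition state. It reasoned that nothing is broken outright, so the barrier should come from bending two linear molecules toward the shape of the ring and from the repulsion of their filled shells on approach. The forecaster judged the substituents to have little electronic effect. The forecaster thought the isopropyl group on N4 would get in the way of the methyl-bearing C3, so that N4-C3 should be the longer of the two contacts. It mistook N9 for the more nucleophilic end of the azide, which is in fact the substituted nitrogen N4, and it reasoned that bromine would make C6 the more electrophilic carbon of the alkyne. From this it expected N9-C6 to be the shorter contact, with both still clearly partial bonds. For the barrier, the forecaster argued that the alkyne is internal and that neither molecule is strongly activated. It therefore expected a value typical of thermal additions of this kind, and it thought the halogen would take only a small amount off. On the position of the transition state, the forecaster reasoned that bond making would be under way while the ring would still be unfinished, so it guessed central.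

Then the calculation, beginning with the geometry. At the saddle point the optimised structure has N4-C3 measuring 2.22 Å at the transition state. For this contact, the forecast of 2.32 Å for N4-C3 came out 0.10 Å too long, which counts as a hit. The other new bond appears with N9-C6 measuring 2.21 Å. The forecast of 2.17 Å for N9-C6 came out 0.04 Å too short, which counts as a hit. Set side by side, N4-C3 at the transition state, 2.22 Å, and N9-C6, 2.21 Å, are about the same. For scale, the finished ring shows N4-C3 measuring 1.36 Å at the product end of the path and N9-C6 measuring 1.35 Å.

The next question is how much bonding those distances carry. A word on definitions: the bond orders are of Wiberg's kind, in the IAO basis and the charges are IAO charges, at B3LYP-D3(BJ)/def2-SVP. In these terms, the bond order of N4-C3 at the transition state, 0.26, and that of N9-C6, 0.28, are about the same. The alkyne keeps a C3-C6 bond order of 2.46 at the transition state, and the azide keeps an N1-N9 bond order of 2.14. On average the two forming bonds stand at 20% of their change in bond order. Where the saddle point lies along the path: the blind forecast that the transition state would be central does not hold: this is an early transition state.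

Last comes the energy, and here a convention is needed: barriers are counted from the separated molecules; unless something else is named they are given in electronic energy, in the gas phase, at ωB97M-V/def2-TZVP//B3LYP-D3(BJ)/def2-SVP. The bending that the two molecules undergo can be priced at the level of the geometry, where the 16.8 kcal/mol of electronic energy to distort partner A, the 11.4 kcal/mol of electronic energy to distort partner B and the electronic interaction energy of -12.2 kcal/mol between them add up to the barrier of 16.0 kcal/mol in electronic energy above the separated molecules at B3LYP-D3(BJ)/def2-SVP in the gas phase. Between the two bending costs, the electronic distortion energy of partner A at B3LYP-D3(BJ)/def2-SVP in the gas phase, 16.8 kcal/mol, is larger than that of partner B, 11.4 kcal/mol. For the whole step the calculation finds a reaction energy in electronic energy between the separate, relaxed molecules of the two sides at ωB97M-V/def2-TZVP//B3LYP-D3(BJ)/def2-SVP in the gas phase that comes to -78.1 kcal/mol. The climb to the saddle point comes out as a barrier of 21.1 kcal/mol in electronic energy above the separated molecules at ωB97M-V/def2-TZVP//B3LYP-D3(BJ)/def2-SVP in the gas phase. On that height, the blind forecast of 25.5 kcal/mol for the barrier in electronic energy above the separated molecules at ωB97M-V/def2-TZVP//B3LYP-D3(BJ)/def2-SVP in the gas phase came out 4.4 kcal/mol too high.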